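Which bonds have to be made and broken in `CCOC(=O)[C:1]#[N+:8][S-:4].C[C:3](C)=[CH:9]CC#N>>CCOC(=O)[C:1]1=[N:8][S:4][C:3](C)(C)[C@H:9]1CC#N`? As drawn, from left to right, this step is a 1,3-dipolar cycloaddition of a nitrile sulfide to an alkene. You have two bonds to make, C1-C9 and S4-C3. And what is there to break? No bond breaks outright: C1-N8 is a triple bond on the left and a double bond on the right, and C9-C3 drops to a single bond. The atoms of each of those two stay joined.

Now take the molecules one at a time. What does the nitrile sulfide offer you? In `CCOC(=O)[C:1]#[N+:8][S-:4]` the reacting atoms form a chain of three: C1, N8 and S4. C1 carries the ethyl ester group, N8 bears the formal plus charge, and S4, the terminal atom, bears the formal minus charge. What about the alkene? In `C[C:3](C)=[CH:9]CC#N` the double bond is C9-C3. C3 carries two methyl groups. C9 carries one hydrogen and a methylene group that bears the cyano group.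

So which end meets which? As drawn, C1, the carbon end of the nitrile sulfide, meets the hydrogen-bearing C9, and S4, the sulfur end, meets the dimethyl carbon C3.

What do you get? You get `CCOC(=O)[C:1]1=[N:8][S:4][C:3](C)(C)[C@H:9]1CC#N`, with a new five-membered ring of C1, N8, S4, C3 and C9. Both formal charges are gone. C1 keeps its ester group and now bears C9, C3 keeps its two methyl groups and now bears S4, and C9, which now bears C1, is drawn as a stereocentre.

Geometries from B3LYP-D3(BJ)/def2-SVP; on them electronic energies in the gas phase, barriers from the complex of the two partners. The two molecules first bind to a complex that lies 3.7 kcal/mol below them at B3LYP/def2-SVP; from the separated molecules the saddle point stands at 13.5 kcal/mol: the barriers here count from the complex, where the climb starts. The depth of the complex is no sharp number here: in a double-zeta basis close partners borrow each other's basis functions, and that lowers both the complex and the transition state by a few kcal/mol against the separated molecules. 17.2 kcal/mol at B3LYP/def2-SVP, 13.8 kcal/mol at B3LYP-D3(BJ)/def2-SVP: this step's barrier moves by -3.4 kcal/mol between the two. Its class, 667 steps computed alike, has a median of -2.7 kcal/mol for that change, with eight of ten from -3.8 kcal/mol to -1.2 kcal/mol: this step lies inside that span. In eight of ten or more of these steps the class's median, added to the barrier at B3LYP/def2-SVP, gave the barrier at B3LYP-D3(BJ)/def2-SVP to within 1.5 kcal/mol: on a next step of the class computed alike allow for that much. For this step too the sum came within the allowance: 14.5 kcal/mol, 0.7 kcal/mol from its barrier at B3LYP-D3(BJ)/def2-SVP; without the median added the miss is 3.4 kcal/mol; this step is one of the 667 steps counted.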